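Which bonds change in `C[N:3]([C:2](c1ccc(Br)cc1)=[O:7])[SiH:4](C)C>>C/[N:3]=[C:2](\c1ccc(Br)cc1)[O:7][SiH:4](C)C`, and what barrier does the calculation give for this step? As drawn, from left to right, this step is a 1,3-shift of a silyl group from nitrogen to oxygen. The bond Si4-O7 has to be made and the bond Si4-N3 has to be broken. Two further bonds change order between the same atoms: N3-C2 rises to a double bond and C2-O7 drops to a single bond. The reactant, `C[N:3]([C:2](=[O:7])c1ccc(Br)cc1)[SiH:4](C)C`, is a tertiary amide. N3 carries three groups: a methyl group, the silyl group through Si4, and the carbonyl carbon C2, and it bears no hydrogen. C2 is double-bonded to O7 and also bears a para-bromophenyl ring, a six-membered carbon ring with bromine on the ring carbon opposite the one attached to C2. O7 is bonded to C2 alone in the reactant. Si4 bears one hydrogen and two methyl groups, and all three stay on it through the step as drawn. The methyl group on N3 and the para-bromophenyl ring on C2 take part in none of the bond changes, and the carbon-bromine bond stays as it is. Both molecules are neutral, with no formal charge on any atom as drawn, and they are isomers of each other. The product, `C/[N:3]=[C:2](/[O:7][SiH:4](C)C)c1ccc(Br)cc1`, is a silyl imidate: new in it are the Si4-O7 bond and the N3-C2 double bond, N3 now bears the methyl group and C2, and O7 links C2 to Si4. Counted from the reactant at its lowest located minimum: electronic energies, gas phase, geometries from B3LYP-D3(BJ)/def2-SVP throughout. From B3LYP-D3(BJ)/def2-SVP to ωB97M-V/def2-TZVP this step's barrier goes from 14.2 kcal/mol to 12.7 kcal/mol: by -1.5 kcal/mol. The class's own record, 92 steps computed alike: a median move of -2.1 kcal/mol, eight of ten from -3.6 kcal/mol to -1.5 kcal/mol: this step lies at the upper edge of that span. What to allow for on a next step of this class computed alike: 1.5 kcal/mol around the barrier at B3LYP-D3(BJ)/def2-SVP with the class's median added, as in eight of ten or more of these steps. For this step too the sum came within the allowance: 12.1 kcal/mol, 0.6 kcal/mol from its barrier at ωB97M-V/def2-TZVP; with nothing added the two barriers lie 1.5 kcal/mol apart; this step is itself among the 92 steps counted.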